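Take the allylboron compound on the left, `CC[B:6](CC)[CH2:3]/[CH:4]=[CH:5]/CC#N`. Boron B6 carries two ethyl groups and is joined to the methylene carbon C3. C3 is joined to C4, and C4 is double-bonded to C5. C5 bears a hydrogen and a cyanomethyl group, which is a methylene with a cyano group on its end.

On the right stands `CC[B:6](CC)[C@H:5](CC#N)[CH:4]=[CH2:3]`. Boron B6 keeps its two ethyl groups, but its third carbon is now C5, which holds the cyanomethyl group, a hydrogen and C4. C3 and C4 make up a vinyl group, with C3 as a methylene end. C5 is a stereocentre in this drawing.

Laying the two drawings side by side gives the changes. B6-C5 forms and B6-C3 breaks, in the same step. C3-C4 rises to a double bond and C4-C5 drops to a single bond. So boron moves from one end of the three-carbon unit to the other, and the double bond shifts the opposite way. The ethyl groups on B6 and the cyano group stay as they are in both drawings.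

The step drawn here, read from left to right, is a 1,3-borotropic shift of an allylboron compound.

The path runs in two stages through a single transition state, with no minimum between them. For the energies that come next, barriers are counted from the minimum at the reactant end of the path; unless something else is named they are given in electronic energy, in the gas phase, at B3LYP-D3(BJ)/def2-SVP. For the bonds, bond orders are Wiberg bond orders in the IAO basis.

The atom to look at along the path is B6, and the two bonds to read are B6-C5 and B6-C3. The point at 25% of the stretch of the path in which the bonds change has an electronic energy at B3LYP-D3(BJ)/def2-SVP in the gas phase of 6.7 kcal/mol above the minimum at the reactant end of the path, with 2.50 Å for B6-C5 (bond order 0.17), 1.60 Å for B6-C3 (0.91).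

How high is the climb to the transition state? The calculation finds a 13.0 kcal/mol barrier above the minimum at the reactant end of the path, in electronic energy at B3LYP-D3(BJ)/def2-SVP in the gas phase. Beside that stands a 10.5 kcal/mol barrier above the minimum at the reactant end of the path, in electronic energy at ωB97M-V/def2-TZVP//B3LYP-D3(BJ)/def2-SVP in the gas phase.

Where does that transition state lie? The transition state is reached at 63% of the stretch of the path in which the bonds change. And is that place early, central or late? Early or late is judged here by the bond orders: on average the two forming and breaking bonds have come 51% of their way at the transition state (early under 40%, late over 60%), which makes it central; the place on the way, in per cent of the stretch, is a second measure.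

At the top, boron B6 is bonded to both C3 and C5, and the same two bonds are the ones to read. The point at 63% of the stretch of the path in which the bonds change has an electronic energy at B3LYP-D3(BJ)/def2-SVP in the gas phase of 13.0 kcal/mol above the minimum at the reactant end of the path, with 1.81 Å for B6-C5 (bond order 0.60), 1.82 Å for B6-C3 (0.59). From the point at 63% of that stretch the energy has 11.5 kcal/mol yet to fall to the minimum at the product end of the path. The step has a reaction energy of 1.5 kcal/mol between the minima at the two ends of the path, in electronic energy at B3LYP-D3(BJ)/def2-SVP in the gas phase.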